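Let us begin with the ring of atoms in which the bonds change, and for that we write the step out as drawn: `FC(F)(F)c1cccc([C@@H:9]([O:6][CH:7]=[CH2:2])[CH:8]=[CH2:3])c1>>FC(F)(F)c1cccc(/[CH:9]=[CH:8]\[CH2:3][CH2:2][CH:7]=[O:6])c1`. At the saddle point the reacting atoms form a ring of six atoms, O6, C7, C2, C3, C8 and C9, and its shape is a boat.

We walk round the drawn reactant. O6 is bonded to C7 and to C9. C7 is doubly bonded to the terminal carbon C2. C9 also bears the aryl ring with its trifluoromethyl group, and it is bonded to C8, which is doubly bonded to the terminal carbon C3. On the right-hand side, C2-C3 forms and O6-C9 breaks. C7-O6 rises to a double bond, and C9-C8 rises to a double bond. C2-C7 drops to a single bond, and C8-C3 drops to a single bond.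

The step drawn here, read from left to right, is a Claisen-type [3,3]-sigmatropic rearrangement of an allyl vinyl or allyl aryl ether, sulfide or amine.

We optimise the saddle point and the minima on both sides at B3LYP-D3(BJ)/def2-SVP in the gas phase, and each further level here is a single point on those structures. Two questions go on the board. What does each further level do to the barrier of this one saddle point? And what height does that barrier have at each level?

One convention comes before any energy: energies are given in electronic energy at B3LYP-D3(BJ)/def2-SVP in the gas phase and a barrier is counted from the reactant at its lowest located minimum, unless something else is named.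

We begin with the single point that keeps the functional and changes the basis set: with B3LYP-D3(BJ)/def2-SVP as the reference, B3LYP-D3(BJ)/6-31G(d)//B3LYP-D3(BJ)/def2-SVP gives a barrier, counted from the reactant at its lowest located minimum, that is 1.9 kcal/mol lower, in electronic energy in the gas phase. Then comes the single point with another functional and another basis set: with B3LYP-D3(BJ)/def2-SVP as the reference, ωB97X-D/6-311+G(d,p)//B3LYP-D3(BJ)/def2-SVP gives a barrier, counted from the reactant at its lowest located minimum, that is 5.7 kcal/mol higher, in electronic energy in the gas phase.

Now the heights themselves, in that order of levels, with the reference at the head: one set of structures, the saddle point and the minima on both sides as optimised at B3LYP-D3(BJ)/def2-SVP, gives a barrier in electronic energy above the reactant at its lowest located minimum in the gas phase of 29.2 kcal/mol at B3LYP-D3(BJ)/def2-SVP, 27.3 kcal/mol at B3LYP-D3(BJ)/6-31G(d) and 34.9 kcal/mol at ωB97X-D/6-311+G(d,p).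

That leaves the two ends of the path. How does the product stand against the reactant? For this pair the calculation has a reaction energy of -20.0 kcal/mol at B3LYP-D3(BJ)/def2-SVP in the gas phase, in electronic energy, between the reactant and the product, each at its lowest located minimum. Beside it stand a reaction energy of -20.9 kcal/mol at B3LYP-D3(BJ)/6-31G(d)//B3LYP-D3(BJ)/def2-SVP in the gas phase, in electronic energy, between the reactant and the product, each at its lowest located minimum and a reaction energy of -20.9 kcal/mol at ωB97X-D/6-311+G(d,p)//B3LYP-D3(BJ)/def2-SVP in the gas phase, in electronic energy, between the reactant and the product, each at its lowest located minimum.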